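Let's start at the board. Here are your two molecules, `Cl[c:8]1o[cH:5][cH:1][cH:9]1` and `COC(=O)C[CH:3]=[O:7]`. What sits on the reacting atoms? In the ring, the chlorine stands on C8, and C8 is bonded to the ring oxygen. C5 is bonded to that same oxygen and bears only a hydrogen. C1 and C9 lie between them, C9 next to C8 and C1 next to C5. In the other molecule C3 is the aldehyde carbon, double-bonded to O7, and it bears a methylene that leads on to the ester group.

What can these two do? C3 and O7 must each find a ring carbon, and there are two ways to pair them. On the meta paths C5-C3 forms and C8-O7 closes: `Cl[c:8]1o[cH:5][cH:1][cH:9]1.COC(=O)C[CH:3]=[O:7]>>COC(=O)C[C@@H:3]1[C@@H:5]2O[C@@:8](Cl)([CH:9]=[CH:1]2)[O:7]1`. On the ortho paths C8-C3 forms and C5-O7 closes: `Cl[c:8]1o[cH:5][cH:1][cH:9]1.COC(=O)C[CH:3]=[O:7]>>COC(=O)C[C@H:3]1[C@:8]2(Cl)O[C@@H:5]([CH:1]=[CH:9]2)[O:7]1`. Each pairing goes by two names, and you have four paths: exo meta, endo meta, endo ortho and exo ortho. On all four, C3-O7 drops to a single bond, C5-C1 and C9-C8 drop to single bonds, and C1-C9 rises to a double bond. At the transition state the reacting atoms form a ring of six atoms in every one of the four.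

What would you guess from the structures alone? The forecaster reasoned that C3 would be the electrophilic end of the carbonyl and O7 the nucleophilic end. It reasoned that C5 would carry the larger share of the ring's nucleophilic character, so C5 should want to bond to C3. The forecaster expected that the ortho pairing would run against this polarisation and would bring the side chain up against the chlorine, and that both ortho paths would lie well above both meta paths. The forecaster reasoned that a methylene bearing an ester would earn little reward for endo, so exo should lie slightly below endo in each pairing.

Unless something else is named, barriers are counted from the separated molecules and given in electronic energy, in the gas phase, at ωB97M-V/def2-TZVP//B3LYP-D3(BJ)/def2-SVP. The four barriers: the blind forecast that the barriers would rise in the order the exo meta path, the endo meta path, the exo ortho path and the endo ortho path does not hold: in rising order of the barrier in electronic energy above the separated molecules at ωB97M-V/def2-TZVP//B3LYP-D3(BJ)/def2-SVP in the gas phase: the endo ortho path, 21.1 kcal/mol, and the endo meta path, 21.6 kcal/mol, and the exo meta path, 21.6 kcal/mol, about the same; the exo ortho path, 24.3 kcal/mol.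

What does each path look like at its saddle point? To judge the progress of a bond, keep this scale in mind: bond orders are Wiberg bond orders in the IAO basis, at B3LYP-D3(BJ)/def2-SVP. Take the exo meta path, with 1.85 Å for C5-C3 and 2.05 Å for C8-O7 at the transition state of the exo meta path. On average the two forming bonds stand at 50% of their change in bond order. The endo meta path shows 1.84 Å for C5-C3 and 2.01 Å for C8-O7 at the transition state of the endo meta path. On average the two forming bonds stand at 51% of their change in bond order. On the ortho paths the new bonds are C8-C3 and C5-O7. The endo ortho path has 1.90 Å for C8-C3 and 1.97 Å for C5-O7 at the transition state of the endo ortho path. On average the two forming bonds stand at 51% of their change in bond order. The exo ortho path has 1.94 Å for C8-C3 and 1.99 Å for C5-O7 at the transition state of the exo ortho path. On average the two forming bonds stand at 49% of their change in bond order.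

Which path do the barriers single out, then? The endo ortho path and the exo meta path lie too close to name a winner, and the barrier in electronic energy above the separated molecules at ωB97M-V/def2-TZVP//B3LYP-D3(BJ)/def2-SVP in the gas phase of the endo ortho path and that of the exo meta path lie 0.5 kcal/mol apart, which counts as about the same. Now the two endo paths: the barrier in electronic energy above the separated molecules at ωB97M-V/def2-TZVP//B3LYP-D3(BJ)/def2-SVP in the gas phase of the endo meta path and that of the endo ortho path lie 0.5 kcal/mol apart, which counts as about the same. Set the two ortho paths side by side: the barrier in electronic energy above the separated molecules at ωB97M-V/def2-TZVP//B3LYP-D3(BJ)/def2-SVP in the gas phase of the exo ortho path lies 3.2 kcal/mol above that of the endo ortho path.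

On the meta paths, which forming bond is further along? C5-C3 is further along than C8-O7 at the transition state of the exo meta path, and at the transition state of the endo meta path, C8-O7 is less advanced than C5-C3. How even are the two forming bonds across the series? In rising order of the synchronicity at the transition state: the exo meta path, 0.72, and the endo meta path, 0.74, about the same; the endo ortho path, 0.82, and the exo ortho path, 0.83, about the same. And where does each saddle point sit between its two ends? The transition state is central in all four paths.

Finally, where do the paths end? You get a reaction energy of -4.3 kcal/mol in electronic energy between the separate, relaxed molecules of the two sides at ωB97M-V/def2-TZVP//B3LYP-D3(BJ)/def2-SVP in the gas phase on the exo meta path. Next comes a reaction energy of -3.4 kcal/mol in electronic energy between the separate, relaxed molecules of the two sides at ωB97M-V/def2-TZVP//B3LYP-D3(BJ)/def2-SVP in the gas phase on the endo meta path. Then you have a reaction energy of -2.6 kcal/mol in electronic energy between the separate, relaxed molecules of the two sides at ωB97M-V/def2-TZVP//B3LYP-D3(BJ)/def2-SVP in the gas phase on the endo ortho path. And you finish with a reaction energy of -3.4 kcal/mol in electronic energy between the separate, relaxed molecules of the two sides at ωB97M-V/def2-TZVP//B3LYP-D3(BJ)/def2-SVP in the gas phase on the exo ortho path.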